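At the reactant end of the path no bond has started to change, and the tetrazole ring is still closed; the whole change can be read from the drawn structures: `C[n:5]1[n:2][n:4][c:8](-c2ccccc2C=O)[n:9]1>>C[N-:5][N+:9]#[C:8]c1ccccc1C=O.[N:2]#[N:4]`. The step drawn here, read from left to right, is a loss of dinitrogen from a 2,5-disubstituted tetrazole to a nitrile imine.

The reactant, `C[n:5]1[n:2][n:4][c:8](-c2ccccc2C=O)[n:9]1`, is built on a five-membered ring of four nitrogen atoms and one carbon atom. Going round it from the nitrogen that bears the methyl group, the atoms run N5, N2, N4, C8, N9 and back to N5. The methyl group is attached to N5. C8 bears a benzene ring, and that benzene ring carries an aldehyde group on the carbon next to the one attached to C8. The aldehyde carbon is joined to the benzene ring, and to no atom of the tetrazole. N2, N4 and N9 bear no group at all.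

Two bonds break in this step: C8-N4 and N5-N2. Both are bonds of the ring, and they are the two bonds that tie the neighbouring atoms N2 and N4 to the rest of it. Each of them ends at a ring atom that bears a group: C8-N4 at the aryl-bearing carbon, N5-N2 at the methyl-bearing nitrogen. N2 and N4 leave as dinitrogen, `N#N`, and are drawn there with a triple bond between them. No bond forms between atoms that were unconnected in the reactant.

What stays of the ring is an open chain of three atoms, C8, N9 and N5, drawn in the other product, `C[N-:5][N+:9]#[C:8]c1ccccc1C=O`. The aryl group is on C8 at one end of this chain, and the methyl group is on N5 at the other. C8-N9 is drawn as a triple bond in this product. N9 carries a formal positive charge and N5 a formal negative one, so the product is neutral overall, as the reactant is. The carbon-oxygen double bond of the aldehyde group is drawn alike on both sides of the arrow.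

A bond's progress is the share made of its change in Wiberg bond order from end to end of the path; the energies, electronic, in the gas phase, at B3LYP-D3(BJ)/def2-SVP, count from the minimum at the reactant end of the path. 40.6 kcal/mol up to the saddle point, +15.9 kcal/mol from end to end of the path. At the saddle point C8-N4 measures 1.78 Å (bond order 0.54) and N5-N2 measures 2.14 Å (bond order 0.34). There the two breaking bonds have come 67% of their way on the mean; in its class, 74 steps computed alike, the median is 68% and eight of ten lie between 67% and 71%: this step lies at the lower edge of that span, within a point of its end. These steps split at their median reaction energy, +20.4 kcal/mol: the less uphill half has its saddle points at a median of 68%, the other half at 69%: within a point of each other: in this class the two halves do not part; this step is of the less uphill half. Its class beside two others computed alike, in the order of their median reaction energies; each gives that median and the median of how far the bonds have come at the saddle points: a 1,3-dipolar cycloaddition of a nitrile ylide to an alkyne, 46 steps: -91.5 kcal/mol, 16%; a [2+2] cycloaddition of two ketenes to a 4-alkylidene beta-lactone (the diketene type), 251 steps: -30.8 kcal/mol, 33%; this step's class, 74 steps: +20.4 kcal/mol, 68%. A next step of this step's class has 3 points to allow for around the class's median: eight of ten or more of its steps keep within that.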